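Four bonds change in `CC(C)(C)c1cc[nH:8]c(=[S:2])c1.[OH2:6]>>CC(C)(C)c1cc[n:8]c([SH:2])c1.[OH2:6]`: H8-O6 and S2-H6 form, H8-N8 and O6-H6 break. So H6 moves from O6 to S2, and H8 moves from N8 to O6. The relay molecule gives up one hydrogen and receives another. The ring has six atoms, and the tert-butyl group takes no part in the bond changes. The step drawn here, read from left to right, is a tautomerisation by a 1,3-proton shift over one relay molecule.

That settles the atoms. Now the energy. How high is the saddle point of this step? Which kind of energy do I quote? From which zero do I count? I need a convention before I write any number: read every energy as electronic energy at ωB97M-V/def2-TZVP on geometries from B3LYP-D3(BJ)/ma-def2-SVP (with p functions on hydrogen) in a conductor-like polarizable continuum model of water unless the sentence names something else, and every barrier as measured from the separated molecules; the geometries were optimised in that medium too.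

I start with the bare electronic energy. The calculation places the saddle point at a barrier of 14.1 kcal/mol in electronic energy above the separated molecules at ωB97M-V/def2-TZVP//B3LYP-D3(BJ)/ma-def2-SVP (with p functions on hydrogen) in a conductor-like polarizable continuum model of water.

Next I add the zero-point energy. Now I write down a barrier of 11.4 kcal/mol in electronic energy with zero-point energy above the separated molecules at ωB97M-V/def2-TZVP//B3LYP-D3(BJ)/ma-def2-SVP (with p functions on hydrogen) in a conductor-like polarizable continuum model of water.

Enthalpy is the next kind on my list. The enthalpy of activation is the heat content of the saddle point minus that of the reactants, with zero-point and thermal energy included. For this step I have a barrier of 10.1 kcal/mol in enthalpy above the separated molecules at ωB97M-V/def2-TZVP//B3LYP-D3(BJ)/ma-def2-SVP (with p functions on hydrogen) in a conductor-like polarizable continuum model of water.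

Free energy comes after that. The computed saddle point now carries a barrier of 21.2 kcal/mol in free energy (harmonic, 1 atm) above the separated molecules at ωB97M-V/def2-TZVP//B3LYP-D3(BJ)/ma-def2-SVP (with p functions on hydrogen) in a conductor-like polarizable continuum model of water.

One more switch gives a barrier of 21.4 kcal/mol in free energy (low modes after Grimme, 1 atm) above the separated molecules at ωB97M-V/def2-TZVP//B3LYP-D3(BJ)/ma-def2-SVP (with p functions on hydrogen) in a conductor-like polarizable continuum model of water.

The standard state is the last switch. I go back to the harmonic treatment and change the standard state. The step then has a barrier of 19.3 kcal/mol in free energy (harmonic, 1 M) above the separated molecules at ωB97M-V/def2-TZVP//B3LYP-D3(BJ)/ma-def2-SVP (with p functions on hydrogen) in a conductor-like polarizable continuum model of water. I bring the low modes back in on that standard state, and I reach a barrier of 19.6 kcal/mol in free energy (low modes after Grimme, 1 M) above the separated molecules at ωB97M-V/def2-TZVP//B3LYP-D3(BJ)/ma-def2-SVP (with p functions on hydrogen) in a conductor-like polarizable continuum model of water.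

Now the zero itself. Two partners can start as separated molecules, and they can also start as a complex at the reactant end of the path. I move my zero to that complex. The saddle point then stands at a barrier of 19.7 kcal/mol in electronic energy above the complex of the two partners at ωB97M-V/def2-TZVP//B3LYP-D3(BJ)/ma-def2-SVP (with p functions on hydrogen) in a conductor-like polarizable continuum model of water. In free energy the same zero gives a barrier of 16.4 kcal/mol in free energy (harmonic, 1 M) above the complex of the two partners at ωB97M-V/def2-TZVP//B3LYP-D3(BJ)/ma-def2-SVP (with p functions on hydrogen) in a conductor-like polarizable continuum model of water. How far apart do the two zeros lie? Counted from the complex of the two partners the barrier in electronic energy at B3LYP-D3(BJ)/ma-def2-SVP (with p functions on hydrogen) in a conductor-like polarizable continuum model of water is 5.9 kcal/mol higher than counted from the separated molecules. One caution: in a basis of this size each partner borrows the other's basis functions once the two are close, which lowers the complex and the transition state by a few kcal/mol against the separated molecules (basis-set superposition).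

One question remains: where does the step lead?

The step has a reaction energy in electronic energy between the minima at the two ends of the path at ωB97M-V/def2-TZVP//B3LYP-D3(BJ)/ma-def2-SVP (with p functions on hydrogen) in a conductor-like polarizable continuum model of water that comes to 8.5 kcal/mol.

It also has a reaction energy in electronic energy between the minima at the two ends of the path at B3LYP-D3(BJ)/ma-def2-SVP (with p functions on hydrogen) in a conductor-like polarizable continuum model of water that comes to 10.4 kcal/mol.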